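Notes to self on the ring closure of `C[N+:2](=[CH2:5])[CH2-:7]` with `C[C:3]#[CH:4]`. Bonds to make: C5-C4 forms and C7-C3 forms. As drawn, nothing breaks outright. C5-N2 drops to a single bond, and C4-C3 goes from the triple bond of the alkyne to the double bond of the product. The product is `C[N:2]1[CH2:5][CH:4]=[C:3](C)[CH2:7]1`, a ring of five atoms as drawn, with N2 between the methylene carbons C5 and C7, and the ring double bond between C4 and C3. The whole thing with labels: `C[N+:2](=[CH2:5])[CH2-:7].C[C:3]#[CH:4]>>C[N:2]1[CH2:5][CH:4]=[C:3](C)[CH2:7]1`.

Reading the partners. In the first one N2 carries a methyl group, the formal positive charge and two carbon ends: C5, drawn as the double-bonded methylene, and C7, drawn with the formal negative charge. In the alkyne, C4 is the end that carries hydrogen and C3 is the end that carries the methyl group. So the pairing is C5 with the hydrogen-bearing carbon and C7 with the methyl-bearing carbon. The reacting atoms at the transition state form a ring of five atoms: N2, C5, C4, C3, C7.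

Questions to carry along the path. Where in the stretch of bond change does the transition state lie? Do the two new carbon-carbon bonds change one by one or as a pair? How high is the barrier? Where does the energy stand once the ring is closed?

Conventions, once: the charges are IAO charges and the bond orders are of Wiberg's kind, in the IAO basis. And for the energies: unless something else is named, an energy here is an electronic energy at B3LYP-D3(BJ)/def2-SVP in the gas phase, and a barrier is counted from the complex of the two partners.

Start at the reactant end and look at the two gaps between the partners, C5 to C4 and C7 to C3. 2% into the stretch of the path in which the bonds change, the electronic energy at B3LYP-D3(BJ)/def2-SVP in the gas phase stands at 1.7 kcal/mol above the complex of the two partners; C5-C4 is 2.79 Å long (bond order 0.07), C7-C3 is 2.81 Å long (0.07).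

Next thing to locate is the top of the profile. According to the calculation, the transition state comes at 24% of the stretch of the path in which the bonds change. The verdict on its position: judged by how far the bond changes have come, the transition state is early. The two ends there: at the transition state, C5-C4 and C7-C3 are about equally far along.

Now the height. The path's own level gives a 3.6 kcal/mol barrier in electronic energy above the complex of the two partners at B3LYP-D3(BJ)/def2-SVP in the gas phase. The single-point check on the same geometry yields a 4.9 kcal/mol barrier in electronic energy above the complex of the two partners at ωB97M-V/def2-TZVP//B3LYP-D3(BJ)/def2-SVP in the gas phase.

Then the question of sequence, which needs the whole path and the two forming bonds side by side. The computed answer is that along the path C5-C4 and C7-C3 change together. The midpoints of the two changes say where: C5-C4 is half changed at 48% of the stretch of the path in which the bonds change, and C7-C3 is half changed at 49% of that stretch. On the profile as a whole, the path has a single stage.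

Last, go to the product end and look again at the same two distances, now ring bonds, and at the energy beside them. 99% into the stretch of the path in which the bonds change, the electronic energy at B3LYP-D3(BJ)/def2-SVP in the gas phase stands at 70.2 kcal/mol below the complex of the two partners; C5-C4 is 1.62 Å long (bond order 0.97), C7-C3 is 1.59 Å long (0.96).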